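Take a look at the reacting atoms in `O=[C:8]=[C:5](Cl)Cl.COC[C:3]#[C:1]C>>COC[C:3]1=[C:1](C)[C:8](=O)[C:5]1(Cl)Cl`. C5 carries two chlorine atoms, and C8, its neighbour, carries the oxygen. On the other partner, C3 bears a methoxymethyl group and C1 a methyl group, and these two carbons are joined by a triple bond. Two bonds form, C5-C3 and C8-C1. C5-C8 is drawn double on the left and drops to a single bond. C1-C3 is drawn triple on the left and double on the right. The product holds a four-membered ring, with the carbonyl group and the two chlorine atoms on neighbouring ring carbons.

The step drawn here, read from left to right, is a [2+2] cycloaddition of a ketene with an alkyne to a cyclobutenone.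

So what is open? How high is the barrier of this step? And what exactly do you mean by the barrier, when one saddle point can be quoted as several numbers, all of them correct? Let us fix the convention and then walk through the kinds of energy one at a time. Unless something else is named, barriers are counted from the separated molecules and given in electronic energy, in the gas phase, at ωB97M-V/def2-TZVP//B3LYP-D3(BJ)/def2-SVP.

Start with the bare electronic energy of the saddle point: the calculation finds a barrier that comes to 11.7 kcal/mol above the separated molecules, in electronic energy at ωB97M-V/def2-TZVP//B3LYP-D3(BJ)/def2-SVP in the gas phase. What happens when the molecules vibrate? Zero-point energy is the vibrational energy that a molecule keeps even in its lowest state. With that term included, the saddle point carries a barrier that comes to 12.3 kcal/mol above the separated molecules, in electronic energy with zero-point energy at ωB97M-V/def2-TZVP//B3LYP-D3(BJ)/def2-SVP in the gas phase. Next, enthalpy. Here you are looking at a barrier that comes to 11.7 kcal/mol above the separated molecules, in enthalpy at ωB97M-V/def2-TZVP//B3LYP-D3(BJ)/def2-SVP in the gas phase.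

Now take the next kind along, free energy. In the harmonic treatment the computed figure is a barrier that comes to 25.8 kcal/mol above the separated molecules, in free energy (harmonic, 1 atm) at ωB97M-V/def2-TZVP//B3LYP-D3(BJ)/def2-SVP in the gas phase. How large is the jump from the electronic number? At B3LYP-D3(BJ)/def2-SVP in the gas phase, free energy (harmonic, 1 atm) in place of electronic energy raises the barrier, counted from the separated molecules, by 14.1 kcal/mol. Does the treatment of low modes matter? Take them after Grimme and you arrive at a barrier that comes to 26.1 kcal/mol above the separated molecules, in free energy (low modes after Grimme, 1 atm) at ωB97M-V/def2-TZVP//B3LYP-D3(BJ)/def2-SVP in the gas phase. Then comes the standard state. Moving it with the harmonic treatment, you meet a barrier that comes to 23.9 kcal/mol above the separated molecules, in free energy (harmonic, 1 M) at ωB97M-V/def2-TZVP//B3LYP-D3(BJ)/def2-SVP in the gas phase. With the low modes after Grimme in that same standard state, you find a barrier that comes to 24.2 kcal/mol above the separated molecules, in free energy (low modes after Grimme, 1 M) at ωB97M-V/def2-TZVP//B3LYP-D3(BJ)/def2-SVP in the gas phase.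

Where does the step lead? The step has a -53.6 kcal/mol reaction energy between the minima at the two ends of the path, in electronic energy at B3LYP-D3(BJ)/def2-SVP in the gas phase. The calculation finds a -53.7 kcal/mol reaction energy between the minima at the two ends of the path, in electronic energy at ωB97M-V/def2-TZVP//B3LYP-D3(BJ)/def2-SVP in the gas phase.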